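B: Looking at `O=[S@:1]1[O:3][CH2:7][CH:4]=[CH:6][C@H:9]1C1CCCC1>>O=[S:1]=[O:3].C1CCC(/[CH:9]=[CH:6]/[CH:4]=[CH2:7])C1`, where between its two ends does the saddle point lie?

A: Start with the drawing. The reactant is a six-membered ring of S1, O3, C7, C4, C6 and C9, with a doubly bonded oxygen on S1, a cyclopentyl ring on C9 and a double bond between C4 and C6. C9-S1 and C7-O3 break. C9-C6 and C4-C7 rise to double bonds, O3-S1 rises to a double bond, and C6-C4 drops to a single bond. The step drawn here, read from left to right, is a retro-hetero-Diels-Alder loss of sulfur dioxide from a sultine to a diene.

B: Do those changes run through one saddle point, or does an intermediate lie between?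

A: The path runs in one stage. At the transition state the reacting atoms form a ring of six atoms, endo.

B: How long are the two breaking bonds there?

A: In the optimised structures we begin with a C9-S1 distance of 1.88 Å at the reactant end of the path and a C7-O3 distance of 1.43 Å. Next comes 2.30 Å for C9-S1 and 1.94 Å for C7-O3 at the transition state.

B: How far has each changed in bond order?

A: The charges are IAO charges and the bond orders are of Wiberg's kind, in the IAO basis, at B3LYP-D3(BJ)/def2-SVP. The bond order of C9-S1 at the transition state, 0.39, and that of C7-O3, 0.42, are about the same. The two breaking bonds have made 56% of their change in bond order on average at the transition state.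

B: And the bonds that gain order, at the same saddle point?

A: Along the carbon chain the calculation has C9-C6 with a bond order of 1.36, C4-C7 with a bond order of 1.40 and C6-C4 with a bond order of 1.46. Next to the sulfur stands O3-S1 with a bond order of 1.10.

B: What does the charge on O3 do as it parts from C7?

A: It moves from a charge of -0.56 e on O3 at the reactant end of the path to a charge of -0.68 e on O3 at the transition state.

B: And the place of the saddle point between the two ends?

A: The saddle point is central.

B: How high is that point, and where does the step end?

A: The level is ωB97M-V/def2-TZVP//B3LYP-D3(BJ)/def2-SVP in the gas phase and the energies are given in electronic energy, unless something else is named; a barrier is counted from the reactant at its lowest located minimum. The climb is a barrier in electronic energy above the reactant at its lowest located minimum at ωB97M-V/def2-TZVP//B3LYP-D3(BJ)/def2-SVP in the gas phase that comes to 24.6 kcal/mol. The step ends at a 7.5 kcal/mol reaction energy in electronic energy between the separate, relaxed molecules of the two sides at ωB97M-V/def2-TZVP//B3LYP-D3(BJ)/def2-SVP in the gas phase.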